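In `N#CC[N:8]=[N+:5]=[N-:7].N#C[CH:1]=[CH2:9]>>N#CC[N:8]1[N:5]=[N:7][C@@H:1](C#N)[CH2:9]1`, a cyanomethyl group sits on N8 of the azide and a cyano group sits directly on C1 of the alkene. As drawn, from left to right, this step is a 1,3-dipolar cycloaddition of an azide to an alkene. The azide is a chain of three nitrogens, N8, N5 and N7, with a formal positive charge on the middle atom N5 and a formal negative charge on the terminal atom N7. The alkene joins C1, which also holds one hydrogen, to C9, a methylene end with no substituent. Two bonds form: N8-C9 links the substituted nitrogen to the methylene end, and N7-C1 links the terminal nitrogen to the carbon with the cyano group. C9-C1 drops to a single bond, and N8-N5 drops to a single bond. The product is a five-membered ring of N8, N5, N7, C1 and C9 that carries no formal charges. C1 is drawn as a stereocentre in the product, with one configuration specified. Barriers are told in electronic energy, at B3LYP-D3(BJ)/def2-SVP; barriers are heights above the separated molecules; the geometries are those optimised in the gas phase, and a solvent model enters by single-point energies on them. This step's barrier stands at 11.6 kcal/mol in a conductor-like polarizable continuum model of acetonitrile and at 10.1 kcal/mol in the SMD (solvation model based on density) continuum model of acetonitrile, a shift of -1.5 kcal/mol with the change of model. Taking the 647 counted steps of the class together, the median of the shifts is -1.4 kcal/mol, and -1.7 kcal/mol to -1.0 kcal/mol is the span of eight in ten; this step belongs to those counted and lies within that span. Where a further step of this class comes in, take 1.4 kcal/mol off its barrier in the conductor-like model of acetonitrile to estimate the one in the SMD model of acetonitrile, the margin being 0.4 kcal/mol, the span's greatest distance from the median; the margin takes up the spread of the shift: how near a continuum model comes to a real solvent is another matter. Taking this step as the case, 11.6 kcal/mol less 1.4 kcal/mol is 10.2 kcal/mol, while the SMD model of acetonitrile gives 10.1 kcal/mol, so that 0.1 kcal/mol lies between the two, inside the margin; without the 1.4 kcal/mol of the rule the gap is 1.5 kcal/mol.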